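Begin with what the drawing can vouch for: `CC(C)/[CH:8]=[N+:3]1/CCC(=O)[N-:4]1.C[N:2]=[CH2:1]>>CC(C)[C@H:8]1[N:3]2CCC(=O)[N:4]2[N:2](C)[CH2:1]1`. The left-hand molecule holds a five-membered ring with a carbonyl group. C8 bears an isopropyl group and a hydrogen and is double-bonded to N3, which carries the formal positive charge. N4, bonded to N3 and to the carbonyl carbon, carries the formal negative charge. In the partner, C1 is a methylene end and N2 bears a methyl group. Two bonds form, C8-C1 and N4-N2. C8-N3 drops to a single bond, and C1-N2 drops to a single bond.

As drawn, from left to right, this step is a 1,3-dipolar cycloaddition of an azomethine imine to an imine. This way round is one of two ways in which these two partners could add; calculation alone does not settle which way such partners take in an experiment.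

The saddle point has the exo shape. How high does it stand? Before any figure, a sceptic wants to know what the height is measured in, and from where. Does the number survive a change in the kind of energy? Does it survive a change of starting point? A convention has to come ahead of all this: unless something else is named, an energy here is an electronic energy at ωB97M-V/def2-TZVP on geometries from B3LYP-D3(BJ)/def2-SVP in the gas phase and a barrier is counted from the separated molecules. On that convention the step has a barrier of 18.1 kcal/mol above the separated molecules, in electronic energy at ωB97M-V/def2-TZVP//B3LYP-D3(BJ)/def2-SVP in the gas phase.

Is bare electronic energy enough? Zero-point energy is the vibrational energy that a molecule keeps even in its lowest state. With that term included, the step has a barrier of 19.9 kcal/mol above the separated molecules, in electronic energy with zero-point energy at ωB97M-V/def2-TZVP//B3LYP-D3(BJ)/def2-SVP in the gas phase. What happens in enthalpy? There the calculation places a barrier of 19.0 kcal/mol above the separated molecules, in enthalpy at ωB97M-V/def2-TZVP//B3LYP-D3(BJ)/def2-SVP in the gas phase. And in free energy? The step then has a barrier of 33.2 kcal/mol above the separated molecules, in free energy (harmonic, 1 atm) at ωB97M-V/def2-TZVP//B3LYP-D3(BJ)/def2-SVP in the gas phase. Is one treatment of the vibrations enough? The alternative treatment brings a barrier of 33.3 kcal/mol above the separated molecules, in free energy (low modes after Grimme, 1 atm) at ωB97M-V/def2-TZVP//B3LYP-D3(BJ)/def2-SVP in the gas phase. The standard state is a further choice. Changing it gives a barrier of 31.4 kcal/mol above the separated molecules, in free energy (low modes after Grimme, 1 M) at ωB97M-V/def2-TZVP//B3LYP-D3(BJ)/def2-SVP in the gas phase.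

What about the zero itself? The partners also form a complex at the reactant end of the path. The step then has a barrier of 25.6 kcal/mol above the complex of the two partners, in electronic energy at ωB97M-V/def2-TZVP//B3LYP-D3(BJ)/def2-SVP in the gas phase. The free-energy counterpart is a barrier of 28.5 kcal/mol above the complex of the two partners, in free energy (low modes after Grimme, 1 M) at ωB97M-V/def2-TZVP//B3LYP-D3(BJ)/def2-SVP in the gas phase. How far apart do the two zeros lie? Counted from the complex of the two partners the barrier in electronic energy at B3LYP-D3(BJ)/def2-SVP in the gas phase is 9.7 kcal/mol higher than counted from the separated molecules. The depth of the complex is no sharp number here: in a double-zeta basis close partners borrow each other's basis functions, and that lowers both the complex and the transition state by a few kcal/mol against the separated molecules.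

Where does the step lead? The step shows a reaction energy that comes to -4.2 kcal/mol between the minima at the two ends of the path, in electronic energy at B3LYP-D3(BJ)/def2-SVP in the gas phase. It also shows a reaction energy that comes to -7.6 kcal/mol between the minima at the two ends of the path, in electronic energy at ωB97M-V/def2-TZVP//B3LYP-D3(BJ)/def2-SVP in the gas phase.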